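Start with the bonds in this step: `[Pd+:5]<-1<-2(<-[P:4](C)(C)CCC[P:3]2(C)C)([c:6]2cc(ccc2O)/C=C2\SC(=S)N(c3cccc(c3)C)C2=O)<-[CH:2](=[CH2:1]1)C#N>>[Pd+:5]1<-2<-3(<-[P:4](CCC[P:3]3(C)C)(C)C)<-[c:6]3([cH]2c(ccc3O)/C=C2/C(N(c3cccc(c3)C)C(S2)=S)=O)[CH2:1][C@@H:2]1C#N`. As drawn, C6-C1 forms, Pd5-C1 breaks and Pd5-C6 loosens. The step is the shift of an aryl carbon from cationic palladium to a bound alkene. Arrows mark atoms through which ligands lend electrons to the metal, and arrows from neighbouring carbons stand for one side-on hold. The origin of both energies and geometries is OrbMol v2 (a neural network potential). The ligands on Pd5 at the start include bis(dimethylphosphino)propane. Pd5 also holds the aryl ring through C6 and the alkene C1-C2 side-on, and C2 carries a nitrile. The aryl ring has a hydroxyl on a carbon bonded to C6, and further round it carries a rhodanine unit through a carbon-carbon double bond, with a tolyl group on the rhodanine nitrogen. At the start C6 stands across Pd5 from P4, at the end C2 from P3; forms with the ligands rearranged were not computed. The alkene starts in the plane of the other ligands, so no turn from an upright form is in the barrier. The earlier and later steps of the cycle were not calculated. The complex carries one positive charge overall, and no counterion was included.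

The forecaster was given the structures, the type of step, the method and a remark on the start, but no number. The forecaster read the chelating diphosphine as a strong donor with a wide bite and small methyl groups on phosphorus, adding little steric push and leaving the cation moderately easy to insert from. It took the barrier to be essentially the migration itself, with the aryl going to the unsubstituted end C1 and the metal ending on the carbon stabilised by the nitrile. It judged that the nitrile made the alkene electrophilic and the hydroxyl made the aryl a richer migrating group, and that both pointed to an easier step, although the acceptor alkene held the metal firmly enough to give back part of the gain. It expected that trading a carbon-carbon pi bond for a sigma bond, with the arene then filling the open site side-on, would give a well-stabilised end and a saddle point early to middle along the path. It reasoned that the aryl migrated through its pi system while staying on the metal, which kept the stretch at Pd5-C6 slight.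

Now the calculation, bond by bond. C6-C1 passes from 2.60 Å through 2.04 Å in the transition state to 1.52 Å. On C6-C1 at the saddle the forecaster offered 2.05 Å, which is 0.01 Å too long. Pd5-C6 moves from 2.07 Å before the step to 2.14 Å at the saddle. The guess for Pd5-C6 at the saddle point, 2.13 Å, came out 0.01 Å too short. The rest of the metal's surroundings comes next. Pd5-C1 goes from 2.38 Å through 2.36 Å at the saddle point to 2.75 Å. C2-C1 moves from 1.36 Å through 1.42 Å in the transition structure to 1.53 Å. Pd5-C2 is 2.15 Å at the saddle point and 2.08 Å after the step. The propane chain still links P3 and P4 in the end structure. Pd5-P4 moves from 2.39 Å before the step to 2.31 Å in the transition state and to 2.25 Å after the step. Pd5-P3 runs from 2.28 Å before the step to 2.31 Å at the transition state and to 2.37 Å after the step. In that structure C1 is bonded to C6 and C2, and C2 still carries the nitrile. OrbMol v2 aims to copy ωB97M-V/def2-TZVPD; a small network trained at that level on like steps corrected the electronic energies. The ring that moved stays on Pd5 at the end, side-on through C6 and its neighbour. Barriers count from the first minimum, in gas-phase electronic energy. This step has a barrier that comes to 5.4 kcal/mol. A single initial conformer stands behind the barrier. The forecast of 15.0 kcal/mol for the barrier turned out 9.6 kcal/mol too high. The second minimum sits 26.2 kcal/mol below the first. The forecast of -17.0 kcal/mol for end minus start came out 9.2 kcal/mol too high.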